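`O=[C:8]1[CH:5]=[C:9](C2OCCO2)[C@H:2]1F`

Notes to self on this step, so I can read it cold later. Look at the four-membered ring. C8 is the carbonyl carbon. Its two ring neighbours are C5, which carries a hydrogen, and C2, which carries fluorine and a hydrogen. C5 is double-bonded to C9, and C9 carries the dioxolane ring, with C2 as its other ring neighbour. So the fluorine stands on a reacting carbon, and the dioxolane ring stands on a reacting carbon as well, at the far corner from the carbonyl carbon.

Here are the two sides: `O=[C:8]1[CH:5]=[C:9](C2OCCO2)[C@H:2]1F>>O=[C:8]=[CH:5]/[C:9](C1OCCO1)=[CH:2]\F`. Go through the bonds one at a time. C8-C2 breaks, and the four-membered ring is gone. C8-C5 rises to a double bond, which leaves C8 with double bonds to oxygen and to C5. C9-C2 rises to a double bond, and the fluorine ends up on the far end of that new alkene. C5-C9 drops to a single bond. The step drawn here, read from left to right, is an electrocyclic ring opening of a cyclobutenone to a vinylketene.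

Two things are open. How high is the saddle point between these two structures? And how far does that number differ from one level to another? The saddle point and the minima on both sides were optimised at B3LYP-D3(BJ)/def2-SVP, and every other level here is a single point on those geometries. Energies are given in electronic energy at B3LYP-D3(BJ)/def2-SVP in the gas phase, unless something else is named, and a barrier is counted from the reactant at its lowest located minimum.

Start at the level of the geometry. Opening the ring means crossing a 34.4 kcal/mol barrier in electronic energy above the reactant at its lowest located minimum at B3LYP-D3(BJ)/def2-SVP in the gas phase. For the two ends of the step, the calculation gives a reaction energy of -9.3 kcal/mol in electronic energy between the separate, relaxed molecules of the two sides at B3LYP-D3(BJ)/def2-SVP in the gas phase.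

Now keep the geometries and swap the basis set. What does B3LYP-D3(BJ)/def2-TZVP make of the same saddle point? On the same geometries the climb comes out as a 33.1 kcal/mol barrier in electronic energy above the reactant at its lowest located minimum at B3LYP-D3(BJ)/def2-TZVP//B3LYP-D3(BJ)/def2-SVP in the gas phase. The two ends are separated by a reaction energy of -10.2 kcal/mol in electronic energy between the separate, relaxed molecules of the two sides at B3LYP-D3(BJ)/def2-TZVP//B3LYP-D3(BJ)/def2-SVP in the gas phase. Written as a shift, in electronic energy in the gas phase, the change from B3LYP-D3(BJ)/def2-SVP to B3LYP-D3(BJ)/def2-TZVP//B3LYP-D3(BJ)/def2-SVP lowers the barrier, counted from the reactant at its lowest located minimum, by 1.3 kcal/mol.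

Next, a different functional and a different basis set at once, still on the same geometries. What does ωB97X-D/6-311+G(d,p) give? Here the saddle point stands at a 38.2 kcal/mol barrier in electronic energy above the reactant at its lowest located minimum at ωB97X-D/6-311+G(d,p)//B3LYP-D3(BJ)/def2-SVP in the gas phase. The ends of the step come to a reaction energy of -4.3 kcal/mol in electronic energy between the separate, relaxed molecules of the two sides at ωB97X-D/6-311+G(d,p)//B3LYP-D3(BJ)/def2-SVP in the gas phase. Written as a shift again, in electronic energy in the gas phase, the change from B3LYP-D3(BJ)/def2-SVP to ωB97X-D/6-311+G(d,p)//B3LYP-D3(BJ)/def2-SVP raises the barrier, counted from the reactant at its lowest located minimum, by 3.8 kcal/mol.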